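A: Read the drawing first. In `CCN[C-:6]=[O+:5][CH3:2]` the carbon C6 carries a formal negative charge and has two neighbours, the nitrogen of the ethylamino group and O5. O5 carries the formal positive charge and bears the methyl carbon C2.

B: And in `CCN[C:6](=[O:5])[CH3:2]` the methyl group sits on C6, with both formal charges gone. Which bonds must change?

A: O5-C2 breaks and C6-C2 forms. C2, O5 and C6 are the reacting atoms, so the transition state has a ring of three atoms.

B: What would one expect from the structures alone?

A: The forecaster reasoned that nitrogen and oxygen both stabilise C6, so that its lone pair should be slow to attack the methyl group. That should push the barrier up. The forecaster thought that the product should be very much the more stable side, and that this should pull the barrier down again. Weighing the two, it guessed a barrier of middling height.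

B: And the geometry?

A: The forecaster pictured a compact bridged arrangement, since the groups around it were thought to be small. The O5-C2 contact was expected to be stretched, and the C6-C2 contact was expected to be the longer one. The forecaster argued that the breaking bond should be the further along of the two at the saddle point, since the oxygen's grip on the methyl group should be what the energy release rewards first.

The data set of Grambow, Pattanaik and Green reports no path followed down from this saddle point; it checked that the motion of the imaginary mode fits the bonds that change. The saddle point and the energies at ωB97X-D3/def2-TZVP are the set's: electronic energies in the gas phase, each side as the set optimised it. Ours, at B3LYP-D3(BJ)/def2-SVP on the set's geometries, are the bond orders (Wiberg, IAO basis), the IAO charges and any energy named at that level. The direction told here is the opposite of the one that the set lists, and the barrier at the set's level is counted from the set's own energies of the saddle point and of the side told here as the reactant.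

B: How long are the two contacts of C2, then?

A: The optimised saddle point has 1.79 Å for O5-C2 and 1.84 Å for C6-C2 at the transition state. For comparison, the methyl group sits at an O5-C2 distance of 1.42 Å in the reactant and at a C6-C2 distance of 1.51 Å in the product.

B: Set that against the estimates.

A: The blind forecast of 1.95 Å for O5-C2 at the transition state was 0.16 Å too long. On the new bond, the forecast of 2.05 Å for C6-C2 was 0.21 Å too long.

B: How far has each bond come?

A: In bond order, O5-C2 stands at 58% of its change in bond order, and C6-C2 stands at 57% of its change in bond order. As to the two changing bonds, the blind forecast that O5-C2 would be further along than C6-C2 at the transition state stays open: the calculation does not settle it.

B: Where does that place the saddle point?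

A: This is a central transition state.

B: How high is the barrier?

A: The calculation gives a barrier above the reactant that comes to 54.1 kcal/mol. Concerning the height, the blind forecast of 28.0 kcal/mol for the barrier was 26.1 kcal/mol too low.

B: And the two sides?

A: The step comes with a reaction energy of -55.1 kcal/mol. The way back faces a 109.2 kcal/mol reverse barrier above the product.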